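The forecaster could see the two structures and the bonds that change, and it could see no number from the calculation. The step as drawn is `C[c:11]1[n:4][n:1][cH:9][n:7][n:5]1.CS[C:10]#[C:8]C>>CS[C:10]1=[C:8](C)[C@H:9]2[N:1]=[N:4][C@:11]1(C)[N:5]=[N:7]2`. As drawn, from left to right, this step is a Diels-Alder reaction of an azine with an alkyne. Partner A is `C[c:11]1[n:4][n:1][cH:9][n:7][n:5]1`, which bears N1, N4, N5, N7, C9 and C11, and partner B is `C[C:8]#[C:10]SC`, which bears C8 and C10.

Start at the bench-chemist's level, with the drawings. Partner A is a six-membered ring of four nitrogens and two carbons. C11 carries a methyl group and C9 carries a hydrogen. Partner B is an alkyne with a methylthio group on C10 and a methyl group on C8. Two bonds form, C11-C10 and C9-C8. In the product, the triple bond C10-C8 is drawn as a double bond. N4-N1 and N5-N7 are drawn as double bonds there too, and C11-N4, C11-N5, N1-C9 and N7-C9 are drawn as single bonds.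

The forecaster reasoned that the methylthio group on C10 would push electron density onto C8. It reasoned that C9 should be the more electrophilic ring carbon with only hydrogen on it. The forecaster concluded that C8 would reach for C9 and that C9-C8 should be clearly the more advanced bond at the transition state. C11-C10 was expected to trail, with a methyl group on C11 and the sulfur on C10. The forecaster expected C9-C8 to be a good deal shorter than C11-C10. For the height of the barrier, the forecaster reasoned that the sulfur should lower the electronic part considerably. It expected the loss of freedom on joining two molecules to add an entropic cost on top. The forecaster assumed that a strongly exothermic step with long forming bonds would have an early transition state.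

Now the calculation. The path runs in one stage. Start with the distances. The optimised saddle point has C11-C10 at 2.27 Å at the transition state. The forecast of 2.60 Å for C11-C10 was 0.33 Å too long.

The other new bond comes next, with C9-C8 at 2.16 Å. The forecast of 2.15 Å for C9-C8 was 0.01 Å too short, which counts as a hit.

For scale, the optimised product has C11-C10 at 1.51 Å at the product end of the path and C9-C8 at 1.49 Å.

To see how far the bonds have come, a convention is needed: the charges are IAO charges and the bond orders are of Wiberg's kind, in the IAO basis, at B3LYP-D3(BJ)/def2-SVP. The two new bonds carry a bond order of 0.29 for C11-C10 at the transition state and a bond order of 0.31 for C9-C8. The alkyne bond shows a bond order of 2.34 for C10-C8, and the ring has a bond order of 1.59 for N5-N7 and a bond order of 1.59 for N4-N1. The two forming bonds have made 30% of their change in bond order on average, and at the transition state, C9-C8 and C11-C10 are about equally far along. The step has a synchronicity of 0.97 at the transition state. The two new bonds are thus more evenly advanced than in the forecast, which put C9-C8 clearly ahead. The blind forecast that the transition state would be early holds: this is an early transition state.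

That leaves the energies. Unless something else is named, barriers are counted from the separated molecules and given in free energy (low modes after Grimme, 1 atm), in the gas phase, at ωB97M-V/def2-TZVP//B3LYP-D3(BJ)/def2-SVP.

The frontier orbitals come first, with the HOMO of partner B at -5.8 eV at B3LYP-D3(BJ)/def2-SVP and the LUMO of partner A at -3.0 eV at B3LYP-D3(BJ)/def2-SVP. The gap from the HOMO of partner A to the LUMO of partner B at B3LYP-D3(BJ)/def2-SVP, 6.7 eV, is larger than the gap from the HOMO of partner B to the LUMO of partner A at B3LYP-D3(BJ)/def2-SVP, 2.8 eV. Partner B has given up 0.07 e of charge at the transition state, and partner A has taken up 0.07 e of charge at the transition state.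

Across the whole step, the calculation has a -20.6 kcal/mol reaction energy in free energy (low modes after Grimme, 1 atm) between the separate, relaxed molecules of the two sides at ωB97M-V/def2-TZVP//B3LYP-D3(BJ)/def2-SVP in the gas phase.

How high is the climb to the saddle point? On the geometries optimised at B3LYP-D3(BJ)/def2-SVP, the saddle point's and those of the minima on both sides, the barrier in free energy (low modes after Grimme, 1 atm) above the separated molecules in the gas phase comes to 30.1 kcal/mol at B3LYP-D3(BJ)/def2-SVP, 29.2 kcal/mol at B3LYP-D3(BJ)/6-31G(d), 32.9 kcal/mol at B3LYP-D3(BJ)/def2-TZVP, 35.5 kcal/mol at ωB97X-D/6-311+G(d,p) and 34.3 kcal/mol at ωB97M-V/def2-TZVP. The blind forecast of 25.0 kcal/mol for the barrier in free energy (low modes after Grimme, 1 atm) above the separated molecules at ωB97M-V/def2-TZVP//B3LYP-D3(BJ)/def2-SVP in the gas phase was 9.3 kcal/mol too low.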